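You have two bonds to watch in this step: in `CC(C)C[C:6](=[CH2:8])[CH2:1][N:4]=[N+:7]=[N-:2]>>CC(C)C[C:6]([CH2:8][N:2]=[N+:7]=[N-:4])=[CH2:1]`, the new bond N2-C8 forms and N4-C1 breaks. Now read the chain on the left side from one end to the other. C8 is double-bonded to C6, C6 is joined to C1, C1 carries N4, N4 is joined to N7, and N7 to the end nitrogen N2. Count them and you have six atoms in that chain, with N2 and C8 at its two ends. What happens to the carbons in between? C1-C6 rises to a double bond, and C6-C8 drops to a single bond. And the formal charges? On the left, N7 is positive and N2 negative; on the right, N7 is positive and N4 negative. The branched alkyl chain stays on C6 on both sides. As drawn, from left to right, this step is a [3,3]-sigmatropic shift of an allylic azide (Winstein rearrangement). The molecules on the two sides of this step are the same, though atoms have changed places: the step is degenerate.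

So what is open? How high is the saddle point between these two structures, and how much does that number differ from level to level? You find the saddle point and the minima on both sides optimised at B3LYP-D3(BJ)/def2-SVP. Every other level in this case is a single point on those structures. Before any energy, fix the convention: the setting, unless another is named: electronic energy, B3LYP-D3(BJ)/def2-SVP, the gas phase, with a barrier measured from the reactant at its lowest located minimum.

What does a change of basis set alone do? Set against B3LYP-D3(BJ)/def2-SVP, B3LYP-D3(BJ)/6-31G(d)//B3LYP-D3(BJ)/def2-SVP lowers the barrier, counted from the reactant at its lowest located minimum, by 3.4 kcal/mol; both barriers are in electronic energy in the gas phase. What about the other basis set, with the same functional? Set against B3LYP-D3(BJ)/def2-SVP, B3LYP-D3(BJ)/def2-TZVP//B3LYP-D3(BJ)/def2-SVP lowers the barrier, counted from the reactant at its lowest located minimum, by 2.8 kcal/mol; both barriers are in electronic energy in the gas phase. Now change functional and basis set at once: what do you get? Set against B3LYP-D3(BJ)/def2-SVP, ωB97X-D/def2-TZVP//B3LYP-D3(BJ)/def2-SVP raises the barrier, counted from the reactant at its lowest located minimum, by 3.1 kcal/mol; both barriers are in electronic energy in the gas phase.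

And the barriers themselves? With the saddle point and the minima on both sides kept as optimised at B3LYP-D3(BJ)/def2-SVP, the barrier in electronic energy above the reactant at its lowest located minimum in the gas phase comes to 26.4 kcal/mol at B3LYP-D3(BJ)/def2-SVP, 23.0 kcal/mol at B3LYP-D3(BJ)/6-31G(d), 23.6 kcal/mol at B3LYP-D3(BJ)/def2-TZVP and 29.5 kcal/mol at ωB97X-D/def2-TZVP.

Now the two ends of the path. How do the two minima stand in energy? The calculation arrives at a reaction energy of 0.0 kcal/mol at B3LYP-D3(BJ)/def2-SVP in the gas phase, in electronic energy, between the reactant and the product, each at its lowest located minimum. Next comes a reaction energy of 0.0 kcal/mol at B3LYP-D3(BJ)/6-31G(d)//B3LYP-D3(BJ)/def2-SVP in the gas phase, in electronic energy, between the reactant and the product, each at its lowest located minimum. Then you have a reaction energy of 0.0 kcal/mol at B3LYP-D3(BJ)/def2-TZVP//B3LYP-D3(BJ)/def2-SVP in the gas phase, in electronic energy, between the reactant and the product, each at its lowest located minimum. And finally there is a reaction energy of 0.0 kcal/mol at ωB97X-D/def2-TZVP//B3LYP-D3(BJ)/def2-SVP in the gas phase, in electronic energy, between the reactant and the product, each at its lowest located minimum.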